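The forecaster saw the drawn structures, the bonds that change and the kind of calculation, and saw no number from it. The reactant is `C/[N:8]=[C:3](/N)[C:7](=O)[N:4](C)O`, the product `C[N:8]1[C:7](=O)[C:3]1(N)[N:4](C)O`. In the reactant C3 is doubly bonded to N8 and bears an amino group, and it is singly bonded to the carbonyl carbon C7. C7 in turn holds N4, the nitrogen that carries a methyl and a hydroxyl group. In the product N8, C7 and C3 make up a ring of three atoms, and N4 sits on C3. Between the two pictures N4-C3 forms, C7-N8 forms and N4-C7 breaks. The drawn double bond C3-N8 drops to a single bond. The reacting atoms C3, N8, C7 and N4 form a ring of four atoms at the transition state.

The forecaster reasoned that the lone pair on N8 would push onto the carbonyl carbon. It reasoned that C3 would thereby become able to accept the migrating nitrogen while the amide bond weakened. The hydroxyl group was expected to help N4 leave C7, and the amino group was expected to stabilise positive character on C3. Against these aids the forecaster set three costs: the amide stabilisation would be given up, the conjugated amidine would be broken, and a small ring bearing a carbonyl group would have to be built. The forecaster judged that these costs would decide the barrier. For the geometry the forecaster pictured N4 bridging C3 and C7 in a roughly symmetric way, as it held to be usual for shifts between neighbouring atoms. The old bond to C7 was expected to be stretched yet still present, and the new bond to C3 was expected to be partly made and somewhat the longer of the two. The forecaster thought that a product of higher energy would pull the transition state toward the product side, but it reasoned that the bridged arrangement would keep the position central.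

Now the calculated saddle point. The calculation gives 1.77 Å for N4-C3 and 1.50 Å for C7-N8 and 1.66 Å for N4-C7 at the transition state. For what lies behind these lengths, the charges are IAO charges and the bond orders are of Wiberg's kind, in the IAO basis, at B3LYP-D3(BJ)/def2-SVP on the data set's geometries. The calculation assigns a bond order of 0.53 for N4-C3 at the transition state, a bond order of 0.59 for N4-C7 and a bond order of 0.81 for C7-N8. For the fourth bond of the ring it assigns a bond order of 1.11 for C3-N8. On how far the bonds to the migrating nitrogen have come: N4-C3 stands at 53% of its change in bond order, and N4-C7 stands at 51% of its change in bond order. For the ring-closing bond, C7-N8 stands at 65% of its change in bond order. Over the whole set, on average the three forming and breaking bonds stand at 57% of their change in bond order. The charges the calculation gives are 0.45 e on C7 and 0.19 e on C3, beside -0.28 e on N8 and -0.07 e on N4.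

The question of height comes next, and for it a convention is needed: what follows is electronic energy at B3LYP-D3/TZVP in the gas phase wherever nothing else is named, with each barrier counted from the reactant as the data set optimised it on its own. The energies are the RGD1 data set's own, at B3LYP-D3/TZVP; the set assigned the saddle point to this reaction with a trained classifier and reports no path followed from it at a DFT level; bond orders and charges are ours, at B3LYP-D3(BJ)/def2-SVP on the data set's geometries. The calculation gives a 101.7 kcal/mol barrier in electronic energy at B3LYP-D3/TZVP in the gas phase (above the reactant as the data set optimised it on its own). Between the two sides it gives a reaction energy of 45.5 kcal/mol in electronic energy at B3LYP-D3/TZVP in the gas phase (between the molecules of the two sides, each as the data set optimised it on its own). For the way back it gives a 56.2 kcal/mol reverse barrier in electronic energy at B3LYP-D3/TZVP in the gas phase (above the product as the data set optimised it on its own).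

The verdicts are taken item by item. On the height: the blind forecast of 45.0 kcal/mol for the barrier in electronic energy at B3LYP-D3/TZVP in the gas phase (above the reactant as the data set optimised it on its own) came out 56.7 kcal/mol too low. On the forming bond to the migrating nitrogen: the blind forecast of 1.95 Å for N4-C3 at the transition state came out 0.18 Å too long. On the breaking bond: the forecast of 1.80 Å for N4-C7 came out 0.14 Å too long, which counts as a hit. On the position of the saddle point: the blind forecast that the transition state would be central holds: this is a central transition state.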